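`CCC[C-:7]([CH:2]=[CH2:8])[N+:6]#[C:4]C`

Which bonds have to be made and broken among C4, C8, C2 and C7? You can read them off the step as drawn: `CCC[C-:7]([CH:2]=[CH2:8])[N+:6]#[C:4]C>>CCC[C:7]1=[CH:2][CH2:8][C:4](C)=[N:6]1`. As drawn, from left to right, this step is a 1,5-electrocyclisation of a C-vinyl nitrile ylide.

Start on the left, with the molecule you are given. The reactant is an open chain with no ring in it. Look at C7: it carries the formal negative charge. What is attached to it? Three neighbours: a propyl chain, the vinyl group through C2, and N6. N6 carries the formal positive charge and is drawn with a triple bond to C4. C4 bears a methyl group. At the other end of the vinyl group you find C8, a methylene end, double-bonded to C2, and C2 carries one hydrogen.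

Now trace the atoms in sequence: C8, C2, C7, N6, C4. That is a chain of five atoms, with C8 and C4 as its two ends. Where does the new bond go? Between those two ends: C4-C8 forms, and it is the one bond marked out as new. No bond of the drawn skeleton breaks, and every hydrogen stays on its carbon. What becomes of the vinyl double bond? C2-C8 drops to a single bond, and C7-C2 rises to a double bond. C7-N6 is drawn single on both sides.

On the right stands a neutral ring of five atoms, closed by C4-C8, with no formal charge left on C7 or N6. C7 now bears the propyl chain and a double bond to C2, C8 is a ring methylene, and C4 bears its methyl group and a double bond to N6.

In this class one molecule passes through the saddle point; level, geometries and harmonic frequencies: B3LYP-D3(BJ)/def2-SVP; an ideal gas, 298.15 K, 1 atm; barriers count from the reactant at its lowest located minimum. From electronic to Gibbs free energy a barrier adds three changes: zero-point energy, thermal enthalpy, and entropy times minus the temperature. This reaction's barrier: 12.6 kcal/mol in electronic energy, 12.8 kcal/mol in free energy; the correction is +0.2 kcal/mol. By itself the entropy term is +1.4 kcal/mol: on one molecule's way to the saddle point, translation and nearly all rotation stay as they were. 66 reactions of the class are counted: their median correction is +0.7 kcal/mol, and four of five run from -0.2 kcal/mol to +1.0 kcal/mol; here it lies inside that range. For a further reaction of the class: its electronic barrier plus 0.7 kcal/mol, margin 0.9 kcal/mol: enough in at least four of five counted reactions. This reaction's own sum, 13.3 kcal/mol, misses the computed 12.8 kcal/mol by 0.5 kcal/mol: inside the margin.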